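The bonds to be made and broken are read from the labelled reaction, `CC(=O)O[C:8](=[CH2:5])[CH2:6][O:1][C:2](N(C)C)=[S:3]>>CC(=O)O[C:8]([CH2:5][S:3][C:2](N(C)C)=[O:1])=[CH2:6]`. The step drawn here, read from left to right, is a [3,3] rearrangement of an O-allylic thiono compound to the S-allylic thiolo compound, drawn as one step. On the left stands `[CH2:5]=[C:8]([CH2:6][O:1][C:2](=[S:3])N(C)C)OC(C)=O`, a single open-chain molecule, and on the right stands `[CH2:6]=[C:8]([CH2:5][S:3][C:2](=[O:1])N(C)C)OC(C)=O`, its open-chain isomer. The new bond on the product side is S3-C5, which joins the sulfur of the thiocarbonyl group to the terminal methylene carbon of the alkene. The bond that is gone is O1-C6, which in the reactant ties the single-bonded oxygen to the allylic methylene carbon. C2-O1 rises to a double bond and S3-C2 drops to a single bond, which leaves a carbonyl group at C2 where the reactant has a thiocarbonyl group. C6-C8 rises to a double bond and C8-C5 drops to a single bond, which makes C6 the terminal methylene carbon of the product's alkene and C5 the methylene carbon bonded to sulfur. C8, the central carbon of the allyl unit, bears an acetoxy group, and C2 bears a dimethylamino group. Throughout this class one molecule becomes another; for both reaction energies the reactant side's energy is taken off the product side's: a difference between the reactant and the product, each at its lowest located minimum; energies, geometries and harmonic frequencies alike come from B3LYP-D3(BJ)/def2-SVP, gas phase; each species counts as an ideal gas at 1 atm, 298.15 K. The electronic reaction energy of this step, -11.6 kcal/mol, becomes -12.2 kcal/mol in free energy: the correction amounts to -0.6 kcal/mol. This correction is made of -0.7 kcal/mol in zero-point energy and thermal enthalpy and +0.1 kcal/mol in the entropy term. Over all 14,077 computed steps in which one molecule becomes another, whatever their class, none larger than 26 non-hydrogen atoms, the median correction is 0.0 kcal/mol, four in five from -1.7 kcal/mol to +2.8 kcal/mol; where no class is known, nothing is added to the electronic reaction energy; keep a margin of 2.8 kcal/mol. For the 344 steps counted in this class alone the correction has a median of -1.0 kcal/mol and spans -1.8 kcal/mol to -0.2 kcal/mol in four cases of five; this step lies inside that range. With the class known, take 1.0 kcal/mol off a further step's electronic reaction energy to get the one in free energy, with a margin of 0.8 kcal/mol, as far as that range reaches from the median; the margins told here describe the correction's spread, not the reaction energy's accuracy. Here the rule by the count of molecules leaves -11.6 kcal/mol as it stands, and the calculation gives -12.2 kcal/mol: a gap of 0.6 kcal/mol, inside that rule's margin of 2.8 kcal/mol. The class's rule on this step: -11.6 kcal/mol less 1.0 kcal/mol gives -12.6 kcal/mol, 0.4 kcal/mol from the computed -12.2 kcal/mol, inside the class's margin of 0.8 kcal/mol; of the two the class's rule lands nearer.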